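`CO[B:7](OC)[CH2:3]/[CH:4]=[CH:6]/Cl.FC(F)C[CH:1]=[O:8]`

Let us take our time and start with what is drawn on the board. Boron B7 carries two methoxy groups and the methylene carbon C3. C3 is joined to C4, and C4 is double-bonded to C6, which bears a chlorine atom. In the other molecule the carbonyl carbon C1 is double-bonded to O8 and carries a hydrogen and a methylene group, and that methylene group holds a difluoromethyl group. The chlorine therefore sits right on one of the reacting carbons, and the difluoromethyl group stands two bonds away from C1.

Written out with its labels, the whole step is `CO[B:7](OC)[CH2:3]/[CH:4]=[CH:6]/Cl.FC(F)C[CH:1]=[O:8]>>CO[B:7](OC)[O:8][C@H:1](CC(F)F)[C@@H:6](Cl)[CH:4]=[CH2:3]`. As drawn, from left to right, this step is an allylboration of an aldehyde.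

We can read the changes straight from the two sides. Two bonds form: C6-C1 and B7-O8. One bond breaks: C3-B7. C4-C3 rises to a double bond, C6-C4 drops to a single bond, and O8-C1 drops to a single bond. On the right of the arrow B7 carries three oxygen atoms, the two of the methoxy groups and O8. C6 still bears the chlorine, and C3 stands as the end of a terminal double bond to C4. The reacting atoms are six, B7, O8, C1, C6, C4 and C3, and the transition state holds them in a ring with the shape of a chair.

Before any number comes in, we ask what one would expect from the structures. The forecaster reasoned that the two methoxy groups should donate into the empty boron orbital and would temper the Lewis acidity of B7, which should raise the barrier. The forecaster argued that the difluoromethyl group should pull electron density away from C1 and should help the carbon-carbon bond to form. The chlorine on C6 was thought to retard the attack of C6 slightly and should cost a little. The forecaster judged these effects together and guessed a figure for the barrier above the complex of the two partners.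

The forecaster assumed that the boron-oxygen contact would already be established in the complex. It reasoned that the decisive events would be the formation of C6-C1 and the rupture of C3-B7. It concluded that C6-C1 should change before C3-B7. The forecaster expected a central transition state and a path in one stage.

Now we go to the calculation and follow the path from the reactant end. For the energies that come next, barriers are counted from the complex of the two partners; unless something else is named they are given in electronic energy, in the gas phase, at B3LYP-D3(BJ)/def2-SVP. For the bonds, by bond order is meant the Wiberg bond order in the IAO basis. We walk along the stretch in which the bonds change and keep three bonds in view: C6-C1, B7-O8 and C3-B7.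

What do we see at the first stop? 2% into the stretch of the path in which the bonds change, the electronic energy at B3LYP-D3(BJ)/def2-SVP in the gas phase stands at 3.8 kcal/mol above the complex of the two partners; C6-C1 is 2.82 Å long (bond order 0.04), B7-O8 is 2.22 Å long (0.15), C3-B7 is 1.61 Å long (0.90). The boron-oxygen contact is thus still weak at this stop, less established than the forecaster assumed it would be in the complex.

How high is the top of the climb? The calculation finds a 9.6 kcal/mol barrier in electronic energy above the complex of the two partners at B3LYP-D3(BJ)/def2-SVP in the gas phase. Beside it stands a 12.5 kcal/mol barrier in electronic energy above the complex of the two partners at ωB97M-V/def2-TZVP//B3LYP-D3(BJ)/def2-SVP in the gas phase. The blind forecast of 17.0 kcal/mol for the barrier in electronic energy above the complex of the two partners at B3LYP-D3(BJ)/def2-SVP in the gas phase came out 7.4 kcal/mol too high.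

Where on the stretch does the top lie? The transition state comes at 52% of the stretch of the path in which the bonds change.

In what sequence do the bonds change? Along the path C3-B7 lags behind B7-O8. B7-O8 is half changed at 45% of the stretch of the path in which the bonds change, and C3-B7 is half changed at 65% of that stretch. Turning to the new carbon-carbon bond, the blind forecast that C6-C1 would change before C3-B7 along the path stays open: the calculation does not settle it. Coming back to where the top of the climb sits, the forecast that the transition state would be central does not hold: judged by how far the bond changes have come, the transition state is early. The forecast that the path would run in one stage holds: the path runs in one stage.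

Now we return to the three bonds at a second stop. 50% into the stretch of the path in which the bonds change, the electronic energy at B3LYP-D3(BJ)/def2-SVP in the gas phase stands at 9.5 kcal/mol above the complex of the two partners; C6-C1 is 2.34 Å long (bond order 0.24), B7-O8 is 1.61 Å long (0.61), C3-B7 is 1.71 Å long (0.71). At 50% of that stretch the path is not yet at its end: the energy there lies 47.7 kcal/mol above the minimum at the product end of the path. The calculation then has a reaction energy in electronic energy between the minima at the two ends of the path at B3LYP-D3(BJ)/def2-SVP in the gas phase that comes to -38.2 kcal/mol.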